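`FC(F)(F)c1cccc([N:3]=[N+:2]=[N-:1])c1.CS(=O)(=O)[C:7]#[N:9]`

Two bonds have to be made, N3-C7 and N1-N9, and the list of bonds to be broken is empty as drawn. The step is drawn as `FC(F)(F)c1cccc([N:3]=[N+:2]=[N-:1])c1.CS(=O)(=O)[C:7]#[N:9]>>CS(=O)(=O)[c:7]1[n:3](-c2cccc(C(F)(F)F)c2)[n:2][n:1][n:9]1`. The step drawn here, read from left to right, is a 1,3-dipolar cycloaddition of an organic azide to a nitrile.

On the left stands a chain of three nitrogens, N3, N2 and N1. N3 is one end of that chain and carries the aromatic ring, which also bears a trifluoromethyl group. N1 is the free end of the chain. The formal charges of the chain stand on N2, positive, and N1, negative. In the partner, C7 is joined to N9 by a triple bond and carries a methylsulfonyl group through sulfur. That sulfur holds two oxygens and a methyl group.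

On the right, the product carries a five-membered ring of one carbon and four nitrogens. Reading round that ring from its carbon gives C7, N3, N2, N1 and N9, and N9 is joined back to C7. The aromatic ring remains on N3, and the methylsulfonyl group remains on C7. N2-N1 and C7-N9 are links of the ring, and N3-C7 and N1-N9 close it. Each new bond thus joins an end of the azide chain to an end of the nitrile unit.

Height and position on the path lie beyond the drawing and belong to the calculation. For these numbers, unless something else is named, an energy here is an electronic energy at B3LYP-D3(BJ)/def2-SVP in the gas phase, and a barrier is counted from the complex of the two partners. Likewise, by bond order is meant the Wiberg bond order in the IAO basis, by charge the IAO charge. The path runs in one stage.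

The atom pairs to watch are N3 with C7 and N1 with N9: at 3% of the stretch of the path in which the bonds change the electronic energy at B3LYP-D3(BJ)/def2-SVP in the gas phase is 9.0 kcal/mol above the complex of the two partners, with N3-C7 at 2.31 Å (bond order 0.10), N1-N9 at 2.61 Å (0.05).

Where does the transition state lie? The transition state lies at 42% of the stretch of the path in which the bonds change.

How high does it stand? At this saddle point the computed path has a barrier in electronic energy above the complex of the two partners at B3LYP-D3(BJ)/def2-SVP in the gas phase that comes to 18.5 kcal/mol. Beside it stands a barrier in electronic energy above the complex of the two partners at ωB97M-V/def2-TZVP//B3LYP-D3(BJ)/def2-SVP in the gas phase that comes to 22.7 kcal/mol.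

How far have the two forming bonds come at that saddle point? The two forming bonds have made 29% of their change in bond order at the transition state, on average: by that measure (under 40% early, over 60% late) it is early; where it lies on the way, in per cent of the stretch, is another measure.

N3-C7 and N1-N9 are the bonds to read once the saddle point is passed: at 51% of the stretch of the path in which the bonds change the electronic energy at B3LYP-D3(BJ)/def2-SVP in the gas phase is 17.4 kcal/mol above the complex of the two partners, with N3-C7 at 1.77 Å (bond order 0.58), N1-N9 at 2.11 Å (0.41).

At 51% of that stretch the path is not yet at its end: the energy there lies 46.4 kcal/mol above the minimum at the product end of the path. The calculation gives a reaction energy of -29.0 kcal/mol in electronic energy between the minima at the two ends of the path at B3LYP-D3(BJ)/def2-SVP in the gas phase.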